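Student: What actually happens in this step, `CC(=O)[CH:2]=[N+:1]=[N-:5].CS(=O)(=O)[C:3]#[N:7]>>CC(=O)[C@H:2]1[N:1]=[N:5][N:7]=[C:3]1S(C)(=O)=O`, and how do I think it through?

Tutor: Begin with the groups on the reacting atoms. Partner A is `CC(=O)[CH:2]=[N+:1]=[N-:5]`, which bears N1, C2 and N5, and partner B is `CS(=O)(=O)[C:3]#[N:7]`, which bears C3 and N7. In partner A, C2 carries one hydrogen and a carbonyl group, and the carbon of that carbonyl group also holds a methyl group. N1 sits between C2 and the end nitrogen N5, with a formal plus charge on N1 and a formal minus charge on N5. In partner B, C3 carries the methylsulfonyl group and is joined to the end nitrogen N7 by a triple bond.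

The step drawn here, read from left to right, is a 1,3-dipolar cycloaddition of a diazo compound to a nitrile.

Now compare the two sides of the drawing. Two bonds form, C2-C3 and N5-N7, and they close a ring of five atoms: C2, N1, N5, N7 and C3. In the same step C2-N1 drops to a single bond, and C3-N7, a triple bond as drawn, stands as a double bond in the product.

That leaves some open questions. Which partner gives electrons to the other? How long are the new bonds at the saddle point, and how far has each come? How high is the barrier, and where does the step end?

Take the electrons next. Among the frontier orbitals, the gap from the HOMO of partner B to the LUMO of partner A at B3LYP-D3(BJ)/def2-SVP, 7.3 eV, is larger than the gap from the HOMO of partner A to the LUMO of partner B at B3LYP-D3(BJ)/def2-SVP, 5.5 eV. Before we go on, a word on conventions: charges are IAO charges and bond orders are Wiberg bond orders in the IAO basis, at B3LYP-D3(BJ)/def2-SVP. In the calculation, partner A has given up 0.29 e of charge at the transition state.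

Now the geometry. The optimised saddle point has 1.92 Å for C2-C3 and 2.43 Å for N5-N7 at the transition state. Set beside these, the new ring has a C2-C3 distance of 1.49 Å at the product end of the path and an N5-N7 distance of 1.48 Å.

And how far has each bond come? C2-C3 has made 47% of its change in bond order at the transition state, and N5-N7 has made 21% of its change in bond order. Along the path N5-N7 lags behind C2-C3. The path has a single stage, and the saddle point is early.

Last come the energies. The level is ωB97M-V/def2-TZVP//B3LYP-D3(BJ)/def2-SVP in the gas phase and the energies are given in electronic energy, unless something else is named; a barrier is counted from the complex of the two partners. The climb comes out as a barrier in electronic energy above the complex of the two partners at ωB97M-V/def2-TZVP//B3LYP-D3(BJ)/def2-SVP in the gas phase that comes to 16.8 kcal/mol. The step ends with a reaction energy of -8.3 kcal/mol in electronic energy between the minima at the two ends of the path at ωB97M-V/def2-TZVP//B3LYP-D3(BJ)/def2-SVP in the gas phase.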